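`C[N:4]=[N+:2]=[N-:3].C/[CH:7]=[CH:9]\[N+](=O)[O-]>>C[N:4]1[N:2]=[N:3][C@@H:7](C)[C@H:9]1[N+](=O)[O-]`

`CC(C)[N:4]=[N+:2]=[N-:3].C/[CH:7]=[CH:9]\[N+](=O)[O-]>>CC(C)[N:4]1[N:2]=[N:3][C@H:7](C)[C@@H:9]1[N+](=O)[O-]`

The two reactions shown share their class: either one, taken from left to right as drawn, is a 1,3-dipolar cycloaddition of an azide to an alkene.

Both reactions contain one alkene, `C/[CH:7]=[CH:9]\[N+](=O)[O-]`, whose C7 carries a methyl group and whose C9 carries the nitro group, and both contain an azide chain of N4, N2 and N3 with its substituent on N4. In the methyl member the left-hand side holds methyl azide, `C[N:4]=[N+:2]=[N-:3]`, beside that alkene; in the isopropyl member it holds isopropyl azide, `CC(C)[N:4]=[N+:2]=[N-:3]`. The right-hand side of each reaction is a single molecule, `C[C@@H:7]1[N:3]=[N:2][N:4](C)[C@@H:9]1[N+](=O)[O-]` for the methyl member and `CC(C)[N:4]1[N:2]=[N:3][C@H:7](C)[C@@H:9]1[N+](=O)[O-]` for the isopropyl member, with a five-membered ring of N4, N2, N3, C7 and C9. Two bonds are new on that side: N4-C9 forms and N3-C7 forms. The double bond C9-C7 drops to a single bond, and the double bond N4-N2 drops to a single bond. No pair of atoms bonded on the left-hand side is separated on the right-hand side, and the formal charges on N2 and N3 are gone. The one group changed from member to member is the substituent on N4: methyl in the methyl member, isopropyl in the isopropyl member. On each side it stands directly on N4, an atom whose bonds change: at the end of the azide chain on the left, in the ring, bonded to N2 and C9, on the right.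

One definition serves both members: right-hand side less left-hand side, taken between the separate, relaxed molecules of the two sides; the reaction energies compared are electronic ones, from the single level B3LYP-D3(BJ)/def2-SVP; reactants and products keep their gas-phase structures, and the solvent model is applied to these in a single-point calculation; lower means more negative or less positive, and a lower member is named only where the two differ by more than 1.0 kcal/mol. The methyl member's reaction energy in the gas phase amounts to -31.8 kcal/mol, the isopropyl member's to -30.7 kcal/mol; the difference comes to 1.1 kcal/mol, and the lower value belongs to the methyl member. For the reaction energy in a conductor-like polarizable continuum model of acetonitrile the calculation returns -31.6 kcal/mol for the methyl member and -30.5 kcal/mol for the isopropyl member; the two differ by 1.1 kcal/mol, with the methyl member the lower. The isopropyl member's reaction energy less the methyl member's equals the energy of an exchange on paper, in which the isopropyl member's reaction runs forwards and the methyl member's backwards. From the gas phase to the conductor-like model of acetonitrile, +0.2 kcal/mol is the shift of the methyl member's reaction energy and +0.2 kcal/mol that of the isopropyl member's; the difference is +1.1 kcal/mol both times: unchanged to the tenth. For 837 counted pairs from 758 reactions of the class, a pair's difference changes by a median of 0.5 kcal/mol, against 1.0 kcal/mol for a reaction energy alone, both as sizes; in eight pairs out of ten the change is 1.3 kcal/mol or less; ranking is possible in the gas phase for 574 pairs: in the conductor-like model of acetonitrile the ranking comes out the same in 505, opposite in 8, too close to call in 61; the pairs counted for the class include this pair. Given a further pair from this class, the difference in the gas phase serves as the estimate in the conductor-like model of acetonitrile, to within 1.3 kcal/mol eight times out of ten; of the 574 ranked pairs the ranking survives in 505; for a single reaction energy the median shift is 1.0 kcal/mol: at least twice a difference's 0.5 kcal/mol; the counts compare one setting with the other and give no verdict on the continuum model. The rule holds exactly here: the difference is the same to the tenth at both settings; the methyl member stays the lower member, in the gas phase and in the conductor-like model of acetonitrile.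

How often such an estimate holds was counted on some computed cases of the class; for further cases it may hold less often.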